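At what point of its path does the saddle point of this step lie, and where does that point stand among the steps of its class?

At the reactant end of the path, before any bond has started to change, the step stands as drawn: `C[C@@H:1]1[O:9][CH:3]=[C:8]1OC(F)(F)F>>C/[CH:1]=[C:8](\OC(F)(F)F)[CH:3]=[O:9]`. The step drawn here, read from left to right, is a four-electron ring opening of a 2H-oxete.

The left-hand structure, `C[C@@H:1]1[O:9][CH:3]=[C:8]1OC(F)(F)F`, is a ring of four atoms: C1 is joined to O9, O9 to C3, C3 to C8, and C8 to C1. O9 is the one heteroatom of the ring and has single bonds to its two carbon neighbours. C3 and C8 share the double bond of the ring, and C1 is the saturated ring carbon. C1 carries a methyl group and one hydrogen, and as drawn it is a stereocentre. C3 carries one hydrogen. C8 carries no hydrogen; its substituent is a trifluoromethoxy group, bound through that group's own oxygen. This oxygen is a separate atom from O9, and none of its bonds changes in this step.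

The right-hand structure, `C/[CH:1]=[C:8](/[CH:3]=[O:9])OC(F)(F)F`, is an open chain, an unsaturated aldehyde. Read along the chain, it runs from the methyl group through C1, C8 and C3 to O9. C3, with its hydrogen, and O9 make up the aldehyde group. C1 and C8 are the two alkene carbons.

Going from left to right, one bond breaks: O9-C1 is lost. No bond forms between atoms that were apart. Three other bonds change order while their atoms stay joined. O9-C3 rises to a double bond. C8-C1 rises to a double bond. C3-C8 drops to a single bond.

Atom by atom, C1 parts from O9, keeps its methyl group and its hydrogen, and is a stereocentre no longer. O9 ends with C3 as its one neighbour. C3 keeps its hydrogen and ends as the aldehyde carbon. C8 keeps the trifluoromethoxy group and both of its carbon neighbours.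

At B3LYP-D3(BJ)/def2-SVP in the gas phase: electronic energies, counted from the minimum at the reactant end of the path; a bond's progress is the share made of its change in Wiberg bond order between the path's two ends. This step's barrier is 22.3 kcal/mol and its reaction energy -31.4 kcal/mol. The saddle point has O9-C1 at 1.97 Å (bond order 0.54). At the saddle point the breaking bond has come 43% of its way; its class, 209 steps computed alike, has a median of 48%, with eight of ten from 45% to 57%: this step lies under the lower end of that span. Up to a reaction energy of -27.6 kcal/mol, their median, these steps make up the more downhill half, with saddle points at a median of 48%; the other half at 50%: 2 points apart, the more downhill half the less far along, but step by step the tie is weak (a correlation of +0.23 between reaction energy and progress; under +0.50): in this class the two halves do not part clearly; this step is of the more downhill half. Three classes, computed alike and ordered by their median reaction energies, each with that median and, behind it, the median of how far the bonds have come at its saddle points: a Diels-Alder reaction, 3,848 steps: -34.9 kcal/mol, 35%; this step's class, 209 steps: -27.6 kcal/mol, 48%; a cheletropic loss of sulfur dioxide from a 3-sulfolene to a diene, 408 steps: +1.1 kcal/mol, 54%. Within 9 points of the median of this step's class: there lie eight of ten or more of its steps, and so much a next step of the class has to allow for. At the more reliable ωB97M-V/def2-TZVP the median reaction energy for the cheletropic loss of sulfur dioxide from a 3-sulfolene to a diene would be about +14 kcal/mol in place of +1.1 kcal/mol.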